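Notes to self, starting at the reactant end of the path, with every bond as drawn on the left: `C=[C:1]=[C:3](C)N.C[N:2](N)[CH3:5]>>C=[C:1]([C@:3](C)(N)[N:2](C)N)[CH3:5]`.

Left-hand molecule: an allene. C1 is its central carbon, double-bonded to a methylene end on one side and to C3 on the other, and C3 carries a methyl group and an amino group. Right-hand molecule: a hydrazine. N2 carries two methyl groups and the amino nitrogen, and C5 is the carbon of one of those methyl groups.

Now read across the arrow. C5 sits on N2 on the left and on C1 on the right, and N2 sits on C3 on the right. So two bonds form and one breaks: C5-C1 forms, N2-C3 forms, C5-N2 breaks. C3-C1 drops to a single bond. The double bond from C1 to the methylene end stays as drawn. C3 ends up bearing a methyl group, an amino group, N2 and C1. A methyl group thus moves from nitrogen to carbon, and the nitrogen that gives it up attaches to the neighbouring carbon of the allene. In the transition state the reacting atoms C1, C3, N2 and C5 form a ring of four atoms.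

What is open: where in the stretch in which these bonds change does the transition state lie? How high is it? Do the bonds that form and the bond that breaks change together, or one after the other?

Conventions for everything below: unless something else is named, an energy here is an electronic energy at B3LYP-D3(BJ)/def2-SVP in the gas phase, and a barrier is counted from the complex of the two partners. Bond orders are Wiberg bond orders in the IAO basis.

Now along the path. Two things to look at: what holds C5, and how close N2 stands to C3. At 50% of the stretch of the path in which the bonds change the electronic energy at B3LYP-D3(BJ)/def2-SVP in the gas phase is 52.5 kcal/mol above the complex of the two partners, with C5-C1 at 2.52 Å (bond order 0.06), N2-C3 at 1.68 Å (0.66), C5-N2 at 1.60 Å (0.90).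

Next, the top of the climb. Where does it lie? The transition state comes at 71% of the stretch of the path in which the bonds change, and judged by how far the bond changes have come, the transition state is late. How high? The calculation puts the climb at a barrier in electronic energy above the complex of the two partners at B3LYP-D3(BJ)/def2-SVP in the gas phase that comes to 72.8 kcal/mol. Right beside it stands a barrier in electronic energy above the complex of the two partners at ωB97M-V/def2-TZVP//B3LYP-D3(BJ)/def2-SVP in the gas phase that comes to 73.1 kcal/mol.

And the sequence of the bonds? The path runs in one stage. Taking the changing bonds pair by pair, along the path N2-C3 changes before C5-N2, and along the path C5-C1 lags behind N2-C3.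

Past the transition state the things to look at stay the same: what holds C5, and what C3 has gained. At 100% of the stretch of the path in which the bonds change the electronic energy at B3LYP-D3(BJ)/def2-SVP in the gas phase is 38.7 kcal/mol above the complex of the two partners, with C5-C1 at 2.07 Å (bond order 0.89), N2-C3 at 1.46 Å (0.95), C5-N2 at 2.38 Å (0.04). At 100% of that stretch the path is not yet at its end: the energy there lies 69.8 kcal/mol above the minimum at the product end of the path. The whole step has a reaction energy of -31.1 kcal/mol in electronic energy between the minima at the two ends of the path at B3LYP-D3(BJ)/def2-SVP in the gas phase.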